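I start from the drawing: `C1CC1[N+:5](=[CH2:9])[O-:7].C[C:1](C)=[CH:2]C(=O)C(F)(F)F>>C[C:1]1(C)[O:7][N:5](C2CC2)[CH2:9][C@@H:2]1C(=O)C(F)(F)F`. The dipole `C1CC1[N+:5](=[CH2:9])[O-:7]` has a cyclopropyl group on N5, with O7 and the methylene end C9 attached to that nitrogen. The alkene `C[C:1](C)=[CH:2]C(=O)C(F)(F)F` has two methyl groups on C1 and the trifluoroacetyl group on C2. The nitro member uses `C[C:1](C)=[CH:2][N+](=O)[O-]`, with the nitro group on C2. The rest of the two reactions is identical.

The one change sits on C2. That atom is a reacting atom. Two bonds form: C9-C2 and O7-C1. C9-N5 and C2-C1 each drop to a single bond. I can see a ring of five atoms closing.

What would the swap at C2 do? The forecaster reasoned that the pull of the group on C2 would chiefly set the barrier. The forecaster judged the nitro group to be the stronger acceptor. It reasoned that the nitro group would drain the alkene more completely. The forecaster expected a ketone carbonyl to withdraw less, even with a trifluoromethyl group attached. The forecaster expected the nitro member to have the lower barrier by a stated gap.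

The setting, unless another is named: electronic energy, ωB97M-V/def2-TZVP//B3LYP-D3(BJ)/def2-SVP, the gas phase, with a barrier measured from the separated molecules. On the two barriers, the blind forecast that the nitro member would have the lower barrier does not hold: the barrier in electronic energy above the separated molecules at ωB97M-V/def2-TZVP//B3LYP-D3(BJ)/def2-SVP in the gas phase for the trifluoroacetyl member, 6.0 kcal/mol, is lower than that for the nitro member, 8.0 kcal/mol. The blind forecast of 2.5 kcal/mol for the gap by which the nitro member would lie below the other, both barriers taken in electronic energy above the separated molecules at ωB97M-V/def2-TZVP//B3LYP-D3(BJ)/def2-SVP in the gas phase, came out 4.5 kcal/mol too large. Set side by side in the calculation, the barrier in electronic energy above the separated molecules at ωB97M-V/def2-TZVP//B3LYP-D3(BJ)/def2-SVP in the gas phase of the nitro member lies 2.0 kcal/mol above that of the trifluoroacetyl member.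

Now I look at each transition state, one forming bond at a time. By bond order is meant the Wiberg bond order in the IAO basis, at B3LYP-D3(BJ)/def2-SVP. My next question is C9-C2, the bond at the changed atom. The two members are about the same in the mean share of their change in bond order that the two forming bonds have made and the share of its change in bond order that C9-C2 has made, all at the transition state. Then I turn to O7-C1, the bond that reaches the carbon with the two methyl groups. The share of its change in bond order that O7-C1 has made at the transition state of the trifluoroacetyl member, 54%, is larger than that at the transition state of the nitro member, 44%.

How do the two forming bonds stand against each other within each member? At the transition state of the trifluoroacetyl member, C9-C2 is less advanced than O7-C1. At the transition state of the nitro member, O7-C1 and C9-C2 are about equally far along.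

How evenly do they change? The synchronicity at the transition state of the nitro member, 0.94, is larger than that at the transition state of the trifluoroacetyl member, 0.81.

Where on the path does the saddle point sit? The transition state is central in both members.

And where does the step end? The reaction energy in electronic energy between the separate, relaxed molecules of the two sides at ωB97M-V/def2-TZVP//B3LYP-D3(BJ)/def2-SVP in the gas phase for the nitro member, -36.3 kcal/mol, is lower than that for the trifluoroacetyl member, -33.6 kcal/mol.

The calculation holds one other pair of barriers: the barrier in electronic energy above the separated molecules at B3LYP-D3(BJ)/def2-SVP in the gas phase for the trifluoroacetyl member, 2.1 kcal/mol, is lower than that for the nitro member, 3.2 kcal/mol.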